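Let us put the step on the board: `c1cc([N+:3]#[C-:1])co1.C[c:11]1[n:9][n:5][c:8](C)[n:10][n:7]1>>C[C@:11]12/[C:1](=[N:3]\c3ccoc3)[C@:8](C)([N:5]=[N:9]1)[N:10]=[N:7]2`.

We start with the bonds. Two bonds form, C1-C11 and C1-C8, and both end at C1, the terminal carbon of the isocyanide. No bond breaks as drawn. C11 and C8 face each other across the six-membered ring of the tetrazine, and each carries a methyl group. Between them lie two pairs of nitrogens, N5 and N9 on one side, N7 and N10 on the other. On the right-hand side of the board, C1 spans C11 and C8 as a one-atom bridge, so two five-membered rings now share that bridge.

The rest of the ring has to be redrawn around those new bonds. N5-N9 rises to a double bond, and so does N7-N10. C11-N7 and C11-N9 each drop to a single bond, as do C8-N5 and N10-C8. C1-N3 is drawn triple on the left and double on the right. The furan ring on N3 is drawn alike on both sides.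

As drawn, from left to right, this step is a [4+1] cycloaddition of an isocyanide to a 1,2,4,5-tetrazine.

Now for the calculation. The saddle point and the minima on both sides are optimised at B3LYP-D3(BJ)/def2-SVP, and each of the three other levels is a single point on those geometries. How high is the saddle point at the level of the geometry? What does going to each of the other levels do to that number? And what becomes of the energy between the two sides of the board?

What follows is electronic energy at B3LYP-D3(BJ)/def2-SVP in the gas phase wherever nothing else is named, with each barrier counted from the separated molecules.

We write the shifts down one level at a time. In the calculation, set against B3LYP-D3(BJ)/def2-SVP, PBE0-D3(BJ)/def2-TZVP//B3LYP-D3(BJ)/def2-SVP lowers the barrier, counted from the separated molecules, by 2.9 kcal/mol, both in electronic energy in the gas phase. Next on the board, set against B3LYP-D3(BJ)/def2-SVP, ωB97M-V/def2-TZVP//B3LYP-D3(BJ)/def2-SVP raises the barrier, counted from the separated molecules, by 4.0 kcal/mol, both in electronic energy in the gas phase. And for the last of the three, set against B3LYP-D3(BJ)/def2-SVP, ωB97X-D/def2-SVP//B3LYP-D3(BJ)/def2-SVP raises the barrier, counted from the separated molecules, by 2.2 kcal/mol, both in electronic energy in the gas phase.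

Now we turn to the barriers themselves, with the level of the geometry at the head and the others in the order we have just used. Written out in full, with the saddle point and the minima on both sides kept as optimised at B3LYP-D3(BJ)/def2-SVP, the barrier in electronic energy above the separated molecules in the gas phase comes to 14.0 kcal/mol at B3LYP-D3(BJ)/def2-SVP, 11.1 kcal/mol at PBE0-D3(BJ)/def2-TZVP, 18.0 kcal/mol at ωB97M-V/def2-TZVP and 16.2 kcal/mol at ωB97X-D/def2-SVP.

That leaves the two sides of the board, taken in the same order of levels. The calculation gives a reaction energy in electronic energy between the separate, relaxed molecules of the two sides at B3LYP-D3(BJ)/def2-SVP in the gas phase that comes to -7.2 kcal/mol. Beside it we write a reaction energy in electronic energy between the separate, relaxed molecules of the two sides at PBE0-D3(BJ)/def2-TZVP//B3LYP-D3(BJ)/def2-SVP in the gas phase that comes to -14.0 kcal/mol. The next line carries a reaction energy in electronic energy between the separate, relaxed molecules of the two sides at ωB97M-V/def2-TZVP//B3LYP-D3(BJ)/def2-SVP in the gas phase that comes to -7.1 kcal/mol. The last line carries a reaction energy in electronic energy between the separate, relaxed molecules of the two sides at ωB97X-D/def2-SVP//B3LYP-D3(BJ)/def2-SVP in the gas phase that comes to -9.6 kcal/mol.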